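`C[C@@:5](c1cc(F)cc(F)c1)([CH2:4][CH:7]=[CH2:2])[CH:8]=[CH2:1]`

I start with what is drawn. C5 carries a methyl group and a difluorophenyl ring. C5 is also bonded to C4 and to C8. C4 is a methylene group joined to C7, and C7 is double-bonded to the end carbon C2. C8 is double-bonded to the end carbon C1. Here is the step as drawn: `C[C@@:5](c1cc(F)cc(F)c1)([CH2:4][CH:7]=[CH2:2])[CH:8]=[CH2:1]>>C/[C:5](c1cc(F)cc(F)c1)=[CH:8]\[CH2:1][CH2:2][CH:7]=[CH2:4]`.

I read the changes off the two sides. The C2-C1 bond forms. C4-C5 breaks. C7-C4 rises to a double bond. C5-C8 rises to a double bond. C2-C7 drops to a single bond. C8-C1 drops to a single bond. The step drawn here, read from left to right, is a Cope rearrangement. At the transition state the reacting atoms form a ring of six atoms, in a boat shape.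

What would a forecaster say from the structures alone? The forecaster expected the boat shape to cost extra energy over a staggered path. The forecaster reasoned that the aryl ring would spread the partial radical or cationic character developing at C5. It thought the loss of the fully substituted centre would help as well. Both effects should bring the barrier under that of an unsubstituted diene. The forecaster expected the product to lie below the reactant. It reasoned that a trisubstituted alkene conjugated with the ring should replace a terminal alkene. The loss of the quaternary centre should add to that gain.

Energies next. Here the level is ωB97M-V/def2-TZVP//B3LYP-D3(BJ)/def2-SVP in the gas phase, energies are told in electronic energy and a barrier is measured from the reactant at its lowest located minimum, save where something else is named. I commit to the main number now. The calculation gives a 44.9 kcal/mol barrier at ωB97M-V/def2-TZVP//B3LYP-D3(BJ)/def2-SVP in the gas phase, in electronic energy, above the reactant at its lowest located minimum. The blind forecast of 35.0 kcal/mol for the barrier in electronic energy above the reactant at its lowest located minimum at ωB97M-V/def2-TZVP//B3LYP-D3(BJ)/def2-SVP in the gas phase lies 9.9 kcal/mol under the calculated value.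

Now the start of the count. Moving it, I get a 44.4 kcal/mol barrier at ωB97M-V/def2-TZVP//B3LYP-D3(BJ)/def2-SVP in the gas phase, in electronic energy, above the minimum at the reactant end of the path.

I keep the structures and change the level. One set of structures, the saddle point and the minima on both sides as optimised at B3LYP-D3(BJ)/def2-SVP, gives a barrier in electronic energy above the reactant at its lowest located minimum in the gas phase of 35.0 kcal/mol at B3LYP-D3(BJ)/def2-SVP, 35.0 kcal/mol at B3LYP-D3(BJ)/6-31G(d), 42.5 kcal/mol at M06-2X/6-311+G(d,p), 42.9 kcal/mol at M06-2X/6-31G(d) and 44.9 kcal/mol at ωB97M-V/def2-TZVP. I take the shifts one at a time. From B3LYP-D3(BJ)/def2-SVP to B3LYP-D3(BJ)/6-31G(d)//B3LYP-D3(BJ)/def2-SVP the barrier, counted from the reactant at its lowest located minimum, moves by 0.0 kcal/mol: the two values count as about the same; both barriers are in electronic energy in the gas phase. Next, with B3LYP-D3(BJ)/def2-SVP as the reference, M06-2X/6-31G(d)//B3LYP-D3(BJ)/def2-SVP gives a barrier, counted from the reactant at its lowest located minimum, that is 7.9 kcal/mol higher, in electronic energy in the gas phase. Then, with B3LYP-D3(BJ)/def2-SVP as the reference, M06-2X/6-311+G(d,p)//B3LYP-D3(BJ)/def2-SVP gives a barrier, counted from the reactant at its lowest located minimum, that is 7.5 kcal/mol higher, in electronic energy in the gas phase.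

Last, I ask where the step leads. The path has a reaction energy of -3.5 kcal/mol at ωB97M-V/def2-TZVP//B3LYP-D3(BJ)/def2-SVP in the gas phase, in electronic energy, between the minima at the two ends of the path. The step has a reaction energy of -3.4 kcal/mol at ωB97M-V/def2-TZVP//B3LYP-D3(BJ)/def2-SVP in the gas phase, in electronic energy, between the reactant and the product, each at its lowest located minimum. I also find a reaction energy of -6.1 kcal/mol at B3LYP-D3(BJ)/def2-SVP in the gas phase, in electronic energy, between the minima at the two ends of the path. The blind forecast of -11.0 kcal/mol for the reaction energy in electronic energy between the reactant and the product, each at its lowest located minimum at ωB97M-V/def2-TZVP//B3LYP-D3(BJ)/def2-SVP in the gas phase lies 7.6 kcal/mol under the calculated value.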